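The question is this: for the step `C[N+:1](=[CH2:4])[N-:2]C(=O)C(F)(F)F.CC[C:9](C)=[CH2:5]>>CC[C@:9]1(C)[CH2:4][N:1](C)[N:2](C(=O)C(F)(F)F)[CH2:5]1`, how high is the barrier, how long are the forming bonds at the transition state, and where on the path does that transition state stand?

The forecaster reasoned that the methyl and ethyl groups on C9 would make that carbon hard for C4 to reach. It expected the unsubstituted methylene carbon C5 to be the easier end of the alkene to reach. The forecaster thought that the trifluoroacetyl group would pull electron density off N2. It reasoned, mistakenly, that N2 would therefore act as the electrophilic end of the dipole and C4 as the nucleophilic end; in an azomethine imine the terminal nitrogen is the nucleophilic end and the carbon the electrophilic one. The alkene was thought to be polarized as well, with C5 the richer carbon and C9 the site that would best carry positive character. To the forecaster these factors all pointed one way, so N2-C5 would be shorter and more developed at the transition state, while C4-C9 would be longer and less developed. The forecaster argued that a reactive dipole and an electron-rich alkene should keep the climb in check. It judged that the quaternary centre forming at C9 would add to the cost. It expected the alkene to be noticeably pyramidalized at the transition state. The forecaster concluded that this transition state would be central, neither early nor late.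

As drawn, from left to right, this step is a 1,3-dipolar cycloaddition of an azomethine imine to an alkene.

Partner A is `[CH2:4]=[N+:1](C)[N-:2]C(=O)C(F)(F)F`, which bears N1, N2 and C4, and partner B is `[CH2:5]=[C:9](C)CC`, which bears C5 and C9. As drawn, N1 carries the positive formal charge and N2 the negative one. N1 also carries a methyl group and is double-bonded to C4, and N2 bears the trifluoroacetyl group. In the alkene, C9 carries a methyl group and an ethyl group and is double-bonded to C5, a methylene end. Two bonds form, C4-C9 and N2-C5. C4-N1 drops to a single bond, and so does C9-C5. The product `CC[C@:9]1(C)[CH2:4][N:1](C)[N:2](C(=O)C(F)(F)F)[CH2:5]1` holds a five-membered ring in which the two nitrogens stand side by side. In the product C9 is a ring carbon that still bears its methyl and ethyl groups.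

Along the path itself, the path runs in one stage. The transition state in question has the endo shape. What do the forming bonds look like at the top of the path? The optimised structure has a C4-C9 distance of 2.20 Å at the transition state. The forecast of 2.35 Å for C4-C9 is 0.15 Å longer than the calculated value and counts as a hit. The same structure shows an N2-C5 distance of 2.27 Å. The forecast of 2.15 Å for N2-C5 is 0.12 Å shorter than the calculated value and counts as a hit. Where do these two bonds end up? The product end of the path has a C4-C9 distance of 1.55 Å at the product end of the path and an N2-C5 distance of 1.47 Å.

How much energy does the step involve? The level is PBE0-D3(BJ)/def2-TZVP//B3LYP-D3(BJ)/def2-SVP in the gas phase, the energies are given in electronic energy and a barrier is counted from the separated molecules, unless something else is named. Between the two sides of the reaction the calculation places a reaction energy of -43.5 kcal/mol in electronic energy between the separate, relaxed molecules of the two sides at PBE0-D3(BJ)/def2-TZVP//B3LYP-D3(BJ)/def2-SVP in the gas phase. The barrier, counted from the separated molecules, rises by 1.3 kcal/mol on the way from the gas phase into the SMD (solvation model based on density) continuum model of toluene, at B3LYP-D3(BJ)/def2-SVP, in electronic energy. The barrier, counted from the separated molecules, rises by 2.5 kcal/mol on the way from the gas phase into the SMD (solvation model based on density) continuum model of acetonitrile, at B3LYP-D3(BJ)/def2-SVP, in electronic energy. Then comes the barrier itself. Level after level on the same structures (the saddle point and the minima on both sides, from B3LYP-D3(BJ)/def2-SVP), the barrier in electronic energy above the separated molecules in the gas phase reads 8.2 kcal/mol at B3LYP-D3(BJ)/def2-SVP, 17.8 kcal/mol at B3LYP/6-31G(d), 15.6 kcal/mol at M06-2X/def2-TZVP, 13.1 kcal/mol at ωB97X-D/6-311+G(d,p) and 11.8 kcal/mol at PBE0-D3(BJ)/def2-TZVP. The blind forecast of 17.0 kcal/mol for the barrier in electronic energy above the separated molecules at PBE0-D3(BJ)/def2-TZVP//B3LYP-D3(BJ)/def2-SVP in the gas phase lies 5.2 kcal/mol over the calculated value.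

What do the frontier orbitals of the two partners look like? Partner A has the HOMO of partner A at -6.8 eV at B3LYP-D3(BJ)/def2-SVP and the LUMO of partner A at -2.4 eV at B3LYP-D3(BJ)/def2-SVP. Partner B has the HOMO of partner B at -6.7 eV at B3LYP-D3(BJ)/def2-SVP and the LUMO of partner B at 0.5 eV at B3LYP-D3(BJ)/def2-SVP. Comparing the two pairings, the gap from the HOMO of partner A to the LUMO of partner B at B3LYP-D3(BJ)/def2-SVP, 7.2 eV, is larger than the gap from the HOMO of partner B to the LUMO of partner A at B3LYP-D3(BJ)/def2-SVP, 4.3 eV.

The last question is how far the bonds have come, and for it the charges are IAO charges and the bond orders are of Wiberg's kind, in the IAO basis, at B3LYP-D3(BJ)/def2-SVP. Partner A has taken up 0.06 e of charge at the transition state. Partner B has given up 0.06 e of charge at the transition state. The two bonds drawn double in the reactants appear as C4-N1 with a bond order of 1.39 at the transition state and C9-C5 with a bond order of 1.52. The forming bonds appear as C4-C9 with a bond order of 0.36 and N2-C5 with a bond order of 0.28. C4-C9 has made 37% of its change in bond order, and N2-C5 has made 29% of its change in bond order. The forecast that N2-C5 would be shorter and more developed than C4-C9 does not hold. On average the two forming bonds stand at 33% of their change in bond order. The blind forecast that the transition state would be central does not hold: this is an early transition state.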